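Which groups sit on the reacting atoms can be read off the drawn reaction: `N#CC1=CC(=O)[CH:5]=[CH:9]C1=O.C[C:2](=[O:7])[O:4][OH:8]>>N#CC1=CC(=O)[C@H:5]2[C@@H:9](C1=O)[O:8]2.C[C:2]([OH:7])=[O:4]`.

The step drawn here, read from left to right, is an epoxidation of an alkene by a peracid (the Prilezhaev reaction).

Which atoms carry the alkene? The quinone `N#CC1=CC(=O)[CH:5]=[CH:9]C1=O` is a six-membered ring of carbon atoms with two ketone carbonyl groups at opposite ring positions. C5 and C9 are joined by one of its two ring double bonds. Each of them bears one hydrogen and has a carbonyl carbon as its other ring neighbour.

Are the two ends of this double bond alike? The difference lies beyond the carbonyl carbons. The carbonyl carbon on C5 is bonded to a ring carbon that bears a hydrogen. The carbonyl carbon on C9 is bonded to the ring carbon that bears the cyano group. These two ring carbons share the second ring double bond, and none of the bonds that change in this step belongs to that part of the ring.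

What does the peracid bring? In `C[C:2](=[O:7])[O:4][OH:8]`, C2 bears a methyl group, is double-bonded to O7 and single-bonded to O4. O4 is bonded to O8, and O8 bears H8.

Which bonds change at the alkene? C5-O8 forms and C9-O8 forms, so O8 bridges the two carbons. C5-C9 drops to a single bond.

Which bonds change in the peracid? O8-O4 breaks and O8-H8 breaks. H8-O7 forms, so the hydrogen passes from O8 to O7. O4-C2 rises to a double bond, and C2-O7 drops to a single bond.

What is new in the products? In `N#CC1=CC(=O)[C@@H:5]2[O:8][C@@H:9]2C1=O`, a three-membered ring of C5, C9 and O8 is fused to the six-membered ring. The other product, `CC(=O)O`, is a carboxylic acid.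

Both barriers count from the separated molecules, at B3LYP-D3(BJ)/def2-SVP, with geometries and harmonic frequencies of that level, as ideal gases at 298.15 K and 1 atm each; in this class two molecules meet at the saddle point. From electronic to Gibbs free energy a barrier adds three changes: zero-point energy, thermal enthalpy, and entropy times minus the temperature. 18.1 kcal/mol in electronic energy, 27.5 kcal/mol in free energy: a correction of +9.4 kcal/mol. The entropy term alone comes to +11.0 kcal/mol: at the saddle point two molecules move as one unit, and free motion has turned into vibration. 177 reactions counted for the class: a median correction of +10.8 kcal/mol, four in five between +10.2 kcal/mol and +11.8 kcal/mol; here it lies under that range. For a further reaction of the class: its electronic barrier plus 10.8 kcal/mol, margin 1.0 kcal/mol: enough in at least four of five counted reactions. Here: 28.9 kcal/mol by the sum, 27.5 kcal/mol by the calculation: 1.4 kcal/mol apart, outside the margin.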